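Bonds to make, read off `C/[N+:3]([CH2-:8])=[CH:9]/[C:2](C)=O.CC[C:7]#[CH:4]>>CC[C:7]1=[CH:4][C@@H:9]([C:2](C)=O)[N:3](C)[CH2:8]1`: C9-C4 and C8-C7. The step drawn here, read from left to right, is a 1,3-dipolar cycloaddition of an azomethine ylide to an alkyne. The ylide is `[CH2-:8]/[N+:3](C)=[CH:9]\[C:2](C)=O`. As drawn, N3 carries the positive charge and C8, a methylene end, carries the negative one. N3 also bears a methyl group and a double bond to C9. C9 has one hydrogen and an acetyl group, attached through the carbonyl carbon C2. The alkyne is `[CH:4]#[C:7]CC`, a terminal one: C4 bears a hydrogen, C7 bears an ethyl group, and C4-C7 is the triple bond. Pairing to keep straight: the acetyl-bearing C9 bonds to C4, the alkyne carbon with the hydrogen, and the methylene C8 bonds to C7, the alkyne carbon with the ethyl group. The drawing shows two bonds forming and none breaking. The product is `CC[C:7]1=[CH:4][C@@H:9]([C:2](C)=O)[N:3](C)[CH2:8]1`, with a new five-membered ring of N3, C8, C7, C4 and C9. In that ring C4-C7 is a double bond, N3-C9 is a single bond, N3 is neutral, and C9 is a stereocentre, drawn as one enantiomer. The geometries come from B3LYP-D3(BJ)/def2-SVP; the barriers, electronic energies in the gas phase, count from the separated molecules. 4.4 kcal/mol at B3LYP-D3(BJ)/def2-SVP, 7.3 kcal/mol at B3LYP-D3(BJ)/def2-TZVP: this step's barrier moves by +2.9 kcal/mol between the two. In its class 209 steps are computed alike, median move +2.9 kcal/mol; eight of ten are found in the span from +2.3 kcal/mol to +3.4 kcal/mol: this step lies inside that span. The barrier at B3LYP-D3(BJ)/def2-TZVP of a next step computed alike is estimated by its barrier at B3LYP-D3(BJ)/def2-SVP with the class's median added, give or take 0.6 kcal/mol: eight of ten or more of the steps counted came within the allowance. This step's own barriers, 4.4 kcal/mol at B3LYP-D3(BJ)/def2-SVP and 7.3 kcal/mol at B3LYP-D3(BJ)/def2-TZVP, differ by 2.9 kcal/mol; the sum comes to 7.3 kcal/mol with the median, 0.0 kcal/mol away: within the allowance. This step is one of the 209 steps counted.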